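Start with what sits where on the two partners as drawn. The diene `F/[CH:3]=[CH:2]/[CH:6]=[CH2:4]` carries a fluorine on C3, one of its two end carbons, and its other end, C4, is a bare methylene. Its inner carbons, C2 and C6, carry only hydrogen. The alkene `N#C[C:1](C#N)=[CH2:7]` has both cyano groups on C1, and its other carbon, C7, is also a bare methylene. Both partners are lopsided, and they can meet in two ways.

Each way makes a six-membered ring with two new carbon-carbon bonds. The ortho way, drawn in `F/[CH:3]=[CH:2]/[CH:6]=[CH2:4].N#C[C:1](C#N)=[CH2:7]>>N#C[C:1]1(C#N)[C@H:3](F)[CH:2]=[CH:6][CH2:4][CH2:7]1`, joins C4 to C7 and C3 to C1. That gives `N#C[C:1]1(C#N)[CH2:7][CH2:4][CH:6]=[CH:2][C@H:3]1F`, where the carbon bearing fluorine stands right next to the carbon bearing the two cyano groups. The meta way joins C4 to C1 and C3 to C7 and gives `N#C[C:1]1(C#N)[CH2:4][CH:6]=[CH:2][C@H:3](F)[CH2:7]1`, where C7 sits as a methylene between those two carbons. On both paths C6-C2 rises to a double bond in the ring, and C4-C6, C2-C3 and C7-C1 each drop to a single bond.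

What can be said from the drawings alone about which pairing has the lower barrier? The forecaster reasoned that the two cyano groups would pull electron density toward C1 and leave C7 as the electrophilic end. The forecaster reasoned that fluorine would donate its lone pairs into the diene and enrich the remote end C4. It thought that positive charge building up at C3 should then find help from those lone pairs. The best match should then be C4 with C7, and C3 should meet C1 as the slower partner. The meta path would instead put the positive character at C4, where fluorine could not help. The forecaster expected that the ortho path would have the lower barrier. The forecaster judged that fluorine would be only a modest donor, and it thought that this should keep the gap between the paths from growing large.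

What follows is electronic energy at ωB97M-V/def2-TZVP on geometries from B3LYP-D3(BJ)/def2-SVP in the gas phase, with each barrier counted from the separated molecules, wherever nothing else is named. Now the two barriers. The blind forecast that the ortho path would have the lower barrier holds: the barrier in electronic energy above the separated molecules at ωB97M-V/def2-TZVP//B3LYP-D3(BJ)/def2-SVP in the gas phase on the ortho path, 13.2 kcal/mol, is lower than that on the meta path, 15.2 kcal/mol. The blind forecast of 2.0 kcal/mol for the gap by which the ortho path would lie below the other, both barriers taken in electronic energy above the separated molecules at ωB97M-V/def2-TZVP//B3LYP-D3(BJ)/def2-SVP in the gas phase, came out exactly right, which counts as a hit.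

The ortho path is favoured over the meta path, of the paths computed. Counted across the fork, the barrier in electronic energy above the separated molecules at ωB97M-V/def2-TZVP//B3LYP-D3(BJ)/def2-SVP in the gas phase of the meta path lies 2.0 kcal/mol above that of the ortho path. What of the products? The reaction energy in electronic energy between the separate, relaxed molecules of the two sides at ωB97M-V/def2-TZVP//B3LYP-D3(BJ)/def2-SVP in the gas phase on the ortho path, -46.1 kcal/mol, and that on the meta path, -46.7 kcal/mol, are about the same.

The two saddle points come next. In each, the reacting atoms form a ring of six atoms. Each new bond can be followed by its length and by its bond order; bond orders are Wiberg bond orders in the IAO basis, at B3LYP-D3(BJ)/def2-SVP. On one path the optimised structure has C4-C7 at 2.02 Å and C3-C1 at 2.73 Å at the ortho transition state. In bond order, C4-C7 stands at 48% of its change in bond order, while C3-C1 stands at 15% of its change in bond order. At the ortho transition state, C3-C1 is less advanced than C4-C7.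

On the other path the structure shows C4-C1 at 2.58 Å and C3-C7 at 2.02 Å at the meta transition state. Measured by bond order, C4-C1 stands at 21% of its change in bond order, while C3-C7 stands at 47% of its change in bond order. At the meta transition state, C3-C7 is further along than C4-C1.

How far along the path do these structures stand? The transition state is early in both paths.

One more look at the same two barriers comes from the method behind the geometries. The barrier in electronic energy above the separated molecules at B3LYP-D3(BJ)/def2-SVP in the gas phase on the ortho path, 6.1 kcal/mol, is lower than that on the meta path, 8.6 kcal/mol.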